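Could you walk me through this step, starting from the two reactants?

Gladly, and we start exactly there, at the reactant end of the path, with `COB(CC#Cc1ccccn1)OC` and `C=O`. Written with labels on the reacting atoms, the reaction is `CO[B:4](OC)[CH2:7][C:2]#[C:6]c1ccccn1.[CH2:9]=[O:1]>>CO[B:4](OC)[O:1][CH2:9][C:6](c1ccccn1)=[C:2]=[CH2:7]`. As drawn, from left to right, this step is a propargylboration of an aldehyde, in which the far end of the triple bond takes the carbonyl carbon over a ring of six.

Let us read the structures slowly. In the boron compound, B4 carries two methoxy groups and the methylene carbon C7. C7 is bonded to C2, C2 is joined to C6 by the triple bond, and C6 bears a pyridine ring at the carbon next to its nitrogen. In the other partner, C9 is double-bonded to O1 and carries two hydrogens. On the right of the arrow, B4 is bonded to O1, O1 to C9 and C9 to C6, while C6, C2 and C7 stand in a chain with two double bonds in a row. The pyridine ring stays on C6, and both methoxy groups stay on B4.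

Comparing the two sides, two bonds form, C6-C9 and B4-O1, and one breaks, C7-B4. O1-C9 drops to a single bond, and C2-C7 rises to a double bond. Walking round from B4 through O1, C9, C6 and C2 to C7 brings you back to B4 across the bond that breaks.

What the drawing leaves open is where the energy peaks and how the bonds share out the work, and for that we turn to a calculation. The level is B3LYP-D3(BJ)/def2-SVP in the gas phase and the energies are given in electronic energy, unless something else is named; a barrier is counted from the complex of the two partners. By bond order is meant the Wiberg bond order in the IAO basis, by charge the IAO charge.

Look at C6-C9, B4-O1 and C7-B4: 1% into the stretch of the path in which the bonds change, the electronic energy at B3LYP-D3(BJ)/def2-SVP in the gas phase stands at 2.7 kcal/mol above the complex of the two partners; C6-C9 is 2.87 Å long (bond order 0.02), B4-O1 is 2.19 Å long (0.18), C7-B4 is 1.62 Å long (0.88).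

Where does the transition state lie on this path? The transition state comes at 51% of the stretch of the path in which the bonds change. At this saddle point the calculation finds a barrier of 7.5 kcal/mol in electronic energy above the complex of the two partners at B3LYP-D3(BJ)/def2-SVP in the gas phase. Right beside it stands a barrier of 9.9 kcal/mol in electronic energy above the complex of the two partners at ωB97M-V/def2-TZVP//B3LYP-D3(BJ)/def2-SVP in the gas phase.

How far have the forming and breaking bonds come by that point? The three forming and breaking bonds have made 36% of their change in bond order at the transition state, on average: by that measure (under 40% early, over 60% late) it is early; where it lies on the way, in per cent of the stretch, is another measure.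

Do the bonds change together or one after the other? Along the path C6-C9 lags behind B4-O1, and along the path C6-C9 and C7-B4 change together. Along the path B4-O1 changes before C7-B4. Each bond has its own mark on the path: B4-O1 reaches half of its change at 42% of the stretch of the path in which the bonds change, C6-C9 reaches half of its change at 64% of that stretch, and C7-B4 reaches half of its change at 67% of that stretch. The path has a single stage.

Now take C6-C9, B4-O1 and C7-B4 once more: 97% into the stretch of the path in which the bonds change, the electronic energy at B3LYP-D3(BJ)/def2-SVP in the gas phase stands at 21.8 kcal/mol below the complex of the two partners; C6-C9 is 1.57 Å long (bond order 0.92), B4-O1 is 1.38 Å long (1.07), C7-B4 is 2.38 Å long (0.10). The point at 97% of that stretch is not the path's end: its energy stands 21.4 kcal/mol above the minimum at the product end of the path. The step has a reaction energy in electronic energy between the minima at the two ends of the path at B3LYP-D3(BJ)/def2-SVP in the gas phase that comes to -43.2 kcal/mol.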